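`O=[C:5]([N:2]=[N+:3]=[N-:6])[C:9]1(C2CC2)CCCC1>>[N:6]#[N:3].O=[C:5]=[N:2][C:9]1(C2CC2)CCCC1`

`CC[C:9]1([C:5](=O)[N:2]=[N+:3]=[N-:6])CCCC1>>CC[C:9]1([N:2]=[C:5]=O)CCCC1.[N:3]#[N:6]`

The pair shown is made of two reactions of a single class: each time, from left to right as drawn, a Curtius rearrangement.

One group separates the two structures: C9 bears a cyclopropyl group in the cyclopropyl member and an ethyl group in the ethyl member. Each left-hand side holds one molecule, in which C9, a ring atom, is bound to the carbonyl carbon C5, and C5 in turn carries the azide chain of N2, N3 and N6. Each right-hand side holds two molecules: an isocyanate, in which C9 is bound to N2 and N2 to C5, and dinitrogen, made up of N3 and N6. For both members the account of bonds is the same. The right-hand side has one new bond, C9-N2. Two bonds are gone, C9-C5 and N2-N3. C5-N2, drawn single on the left-hand side, rises to a double bond on the right, and N3-N6 is drawn double on the left-hand side and triple on the right. The changed group sits directly on C9, an atom whose bonds change, on both sides of each reaction: beside C5 on the left-hand side and beside N2 on the right.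

The four numbers rest on the structures optimised in the gas phase; what is compared throughout is the electronic reaction energy at B3LYP-D3(BJ)/def2-SVP; one definition serves both members: right-hand side less left-hand side, taken between the separate, relaxed molecules of the two sides; two reaction energies within 1.0 kcal/mol of each other are too close to call; otherwise the more negative one is named as the lower. The reaction energies in the gas phase are -47.5 kcal/mol (the cyclopropyl member) and -45.8 kcal/mol (the ethyl member), so that the cyclopropyl member lies 1.7 kcal/mol lower. The cyclopropyl member's reaction energy in a conductor-like polarizable continuum model of acetonitrile amounts to -47.0 kcal/mol, the ethyl member's to -45.5 kcal/mol; the two differ by 1.5 kcal/mol, with the cyclopropyl member the lower. On paper, the ethyl member's reaction forwards and the cyclopropyl member's backwards add up to an exchange, whose energy is the ethyl member's reaction energy less the cyclopropyl member's. Putting the conductor-like model of acetonitrile in place of the gas phase shifts the cyclopropyl member's reaction energy by +0.5 kcal/mol and the ethyl member's by +0.3 kcal/mol; the difference between the two changes by 0.2 kcal/mol, from +1.7 kcal/mol to +1.5 kcal/mol. In this class, where 297 pairs of 203 reactions are counted, the median shift of a reaction energy is 0.6 kcal/mol in size, the median change of a difference 0.4 kcal/mol; eight in ten differences change by 0.9 kcal/mol or less; a lower member can be named in the gas phase in 148 pairs: in the conductor-like model of acetonitrile the same member is lower in 124, the other in none, and the call is too close in 24; the pairs counted for the class include this pair. Looking ahead to the next pair of this class, carry the difference in the gas phase over unchanged; eight times out of ten the difference in the conductor-like model of acetonitrile lies within 0.9 kcal/mol of that; in 124 of the 148 ranked pairs the lower member stays the same; single reaction energies are shifted more, but less than twice as much: 0.6 kcal/mol against 0.4 kcal/mol in the median; the accuracy of the continuum model is not what these counts test. This pair's own difference changes by 0.2 kcal/mol between the two settings, within the rule's 0.9 kcal/mol; in the gas phase as in the conductor-like model of acetonitrile, the lower reaction energy belongs to the cyclopropyl member.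

How often such an estimate holds was counted on some computed cases of the class; for further cases it may hold less often.

For steps of this kind the more reliable ωB97M-V/def2-TZVP puts the gas-phase reaction energy about 9 kcal/mol lower than B3LYP-D3(BJ)/def2-SVP does.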